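Straight off the drawing of `C[c:3]1[cH:7][c:5](O)[c:4](N)[nH:9]1>>C[C@:3]12[CH:7]=[C:5](O)[C@@:4]1(N)[NH:9]2`: a methyl group on C3, an amino group on C4, a hydroxy group on C5 right next to C4, a hydrogen on C7, and a hydrogen on the ring nitrogen N9.

What is called its class here: steps of two public data sets, computed anew, whose bonds form, break and change in order between the same elements and in the same pattern as this one's.

The reactant is a pyrrole with three substituents: a neutral five-membered ring that runs C3, C7, C5, C4, N9 and back to C3. C3 and C4 are the two ring carbons flanking N9. Each is bonded to it, and neither carries a hydrogen. In the Kekulé drawing the two double bonds of the ring are C4-C5 and C3-C7, with C5-C7 as the single bond between them. One molecule goes in and one comes out, with the same atoms: nothing leaves, nothing adds, and no hydrogen changes its atom.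

The one new bond is C4-C3, which forms across the ring and joins the two carbons flanking N9. No bond breaks as drawn. C4-C5 drops to a single bond, C3-C7 drops to a single bond, and C5-C7 rises to a double bond. N9 stays attached to both C3 and C4 and keeps its hydrogen.

The product is bicyclic: a three-membered ring of C3, C4 and N9 shares the new bond with a four-membered ring of C3, C4, C5 and C7. C3 now bears its methyl group, C7, N9 and C4; C4 bears its amino group, C5, N9 and C3. Both are drawn as stereocentres, and the hydroxy group now stands on a carbon of the new double bond.

Geometries from B3LYP-D3(BJ)/def2-SVP; on them electronic energies in the gas phase, barriers from the minimum at the reactant end of the path.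

At M06-2X/def2-TZVP this step's barrier is 97.0 kcal/mol, at ωB97M-V/def2-TZVP 95.9 kcal/mol: a move by -1.1 kcal/mol.

That move has a median of -1.2 kcal/mol in its class (60 steps computed alike) and runs from -1.9 kcal/mol to -0.7 kcal/mol in eight of ten: this step lies inside that span.

What to allow for on a next step of this class computed alike: 0.7 kcal/mol around the barrier at M06-2X/def2-TZVP with the class's median added, as in eight of ten or more of these steps.

This step's own sum, 95.8 kcal/mol, misses its barrier at ωB97M-V/def2-TZVP by 0.1 kcal/mol: within the allowance; with nothing added the two barriers lie 1.1 kcal/mol apart; this step is one of the 60 steps counted.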